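A student asks: what happens to these two molecules on the way to the ring in the product, and how high is the climb?

Let us begin at the reactant end of the path, with the reaction as drawn: `CC(=O)[CH:6]=[N+:1]=[N-:5].COC(OC)/[CH:8]=[CH:9]/C>>COC(OC)[C@@H:8]1[N:5]=[N:1][C@H:6](C(C)=O)[C@H:9]1C`. On the left stand two molecules. One of them, `CC(=O)[CH:6]=[N+:1]=[N-:5]`, holds a chain of three atoms: C6 carries a hydrogen and an acetyl group and is doubly bonded to N1, and N1 is doubly bonded to the terminal N5. N1 bears a positive formal charge and N5 a negative one. The other, `COC(OC)/[CH:8]=[CH:9]/C`, holds the double bond C9-C8. C8 carries a carbon with two methoxy groups, and C9 carries a methyl group.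

The step drawn here, read from left to right, is a 1,3-dipolar cycloaddition of a diazo compound to an alkene.

Now compare the two sides of the drawing. Two bonds form, C6-C9 and N5-C8. C6-N1 drops to a single bond, and C9-C8 drops to a single bond too. The atoms C6, N1, N5, C8 and C9 then stand in a ring of five atoms. That leaves two things open: where the transition state lies on the path, and how high it stands.

For the numbers ahead, the level is B3LYP-D3(BJ)/def2-SVP in the gas phase, the energies are given in electronic energy and a barrier is counted from the complex of the two partners, unless something else is named. Bond orders need a word too: the bond orders are of Wiberg's kind, in the IAO basis.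

Look at the pairs C6, C9 and N5, C8: at 25% of the stretch of the path in which the bonds change, the electronic energy at B3LYP-D3(BJ)/def2-SVP in the gas phase is 18.5 kcal/mol above the complex of the two partners, with C6-C9 at 2.39 Å (bond order 0.18), N5-C8 at 2.35 Å (0.17).

Where does the transition state lie? 40% of the stretch of the path in which the bonds change lies before the transition state.

How high does it stand? Its height comes out as a barrier of 21.0 kcal/mol at B3LYP-D3(BJ)/def2-SVP in the gas phase, in electronic energy, above the complex of the two partners. Beside it stands a barrier of 23.3 kcal/mol at ωB97M-V/def2-TZVP//B3LYP-D3(BJ)/def2-SVP in the gas phase, in electronic energy, above the complex of the two partners.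

And how far has the change in bond order gone at that saddle point? At the transition state the two forming bonds stand, on average, at 35% of their change in bond order; under 40% counts as early and over 60% as late, so it is early; the per cent of the stretch measures something else, the place on the way.

Along the path the bonds change in one stage. At the transition state the reacting atoms form a ring of five atoms. The transition state has the carbonyl group on C6 in the s-trans arrangement: its oxygen lies on the side of its bond to C6 away from the double bond C6-N1.

Now back to C6-C9 and N5-C8: at 74% of the stretch of the path in which the bonds change, the electronic energy at B3LYP-D3(BJ)/def2-SVP in the gas phase is 5.3 kcal/mol above the complex of the two partners, with C6-C9 at 1.80 Å (bond order 0.80), N5-C8 at 1.90 Å (0.72).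

At 74% of that stretch the path is not yet at its end: the energy there lies 24.9 kcal/mol above the minimum at the product end of the path. The step as drawn has a -19.6 kcal/mol reaction energy at B3LYP-D3(BJ)/def2-SVP in the gas phase, in electronic energy, between the minima at the two ends of the path. B3LYP-D3(BJ)/def2-SVP puts this step's reaction energy too high: on the same geometries ωB97M-V/def2-TZVP gives -28.0 kcal/mol.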